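`CO[C:9]1=[C:6](F)[CH2:7][S:5](=O)(=O)[CH2:4]1>>CO[C:9]([C:6](F)=[CH2:7])=[CH2:4].O=[S:5]=O`

`CO[C:9]1=[C:6](OC(C)(C)C)[CH2:7][S:5](=O)(=O)[CH2:4]1>>CO[C:9]([C:6](OC(C)(C)C)=[CH2:7])=[CH2:4].O=[S:5]=O`

Read from left to right, both reactions drawn here are of one class: each is a cheletropic loss of sulfur dioxide from a 3-sulfolene to a diene.

One change between the two structures: C6 bears a fluorine atom in the fluoro member and a tert-butoxy group in the tert-butoxy member. Everything else in the drawing is shared. Each reactant is a five-membered ring. Going round it: C9, C6, C7, S5, C4, then back to C9. C9 and C6 share the ring's double bond, C9 also carries a methoxy group, S5 carries two doubly bonded oxygens, and C4 and C7 are the methylene carbons on either side of S5.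

Now the bonds, the same for both members: C7-S5 and C4-S5 break, and no bond forms between atoms not already joined. C7-C6 rises to a double bond, C9-C4 rises to a double bond, and C6-C9 drops to a single bond. The changed group sits on C6, which neither gains nor loses a bond partner; C6 is next to C7, a carbon that loses its bond to S5. C9, with the methoxy group, stands next to C4, the other carbon losing its bond to S5. Products: sulfur dioxide, made of S5 and its two oxygens, and an open-chain diene with C4 and C7 as its methylene ends, the methoxy group on C9 and the changed group on C6.

Both levels are asked on one set of geometries, optimised at B3LYP-D3(BJ)/def2-SVP; for either member a barrier is the height above the reactant at its lowest located minimum; a gap is called only where it is larger than 1.0 kcal/mol; electronic energy and the gas phase hold for every barrier here.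

At B3LYP/def2-SVP the calculation gives 19.5 kcal/mol for the fluoro member and 18.3 kcal/mol for the tert-butoxy member; between the two lies a gap of 1.2 kcal/mol, the tert-butoxy member being the lower.

At B3LYP-D3(BJ)/def2-SVP, the fluoro member has a barrier of 19.5 kcal/mol and the tert-butoxy member one of 19.4 kcal/mol; the gap, 0.1 kcal/mol, is too close to call.

With the change of level the fluoro member's barrier moves by 0.0 kcal/mol and the tert-butoxy member's by +1.1 kcal/mol; the tert-butoxy member's barrier less the fluoro member's makes a gap of -1.2 kcal/mol before the change and of -0.1 kcal/mol after, a move of 1.1 kcal/mol.

For the 397 pairs counted in this class, which 293 reactions make up, a barrier's move has a median size of 0.7 kcal/mol, a gap's move one of 0.5 kcal/mol, and eight of ten gaps move by no more than 1.1 kcal/mol; of the 246 pairs whose gap is called at B3LYP/def2-SVP, the order is kept at B3LYP-D3(BJ)/def2-SVP by 192, turned round by none and too close to call for 54; this pair is one of those counted.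

If a further pair of this class is in question, the gap at B3LYP/def2-SVP carries over to B3LYP-D3(BJ)/def2-SVP as it is, within 1.1 kcal/mol in eight cases of ten; the barriers themselves move somewhat further: 0.7 kcal/mol in the median against 0.5 kcal/mol, less than twice as far; what is counted is how the change of level carries through a pair, not the error of either level.

With 1.1 kcal/mol, the move of this pair's gap lies within the 1.1 kcal/mol that eight of ten keep; the pair's order, called at B3LYP/def2-SVP, comes too close to call at B3LYP-D3(BJ)/def2-SVP.

How often such an estimate holds was counted on some computed cases of the class; for further cases it may hold less often.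

With the geometries unchanged, a better level, ωB97M-V/def2-TZVP, gives barriers of 32.4 kcal/mol for the fluoro member and 32.1 kcal/mol for the tert-butoxy member.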